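The reactant `C[C:7]1=[CH:6][C:2]2(C)C(C[C:1]2=O)O1` holds two fused rings. C2 is a ring-fusion carbon that carries a methyl group and is bonded to the ketone carbon C1 and to the alkene carbon C6. C6 is doubly bonded to C7, and C7 carries a methyl group and the ring oxygen. C1 belongs to a ring of four atoms, next to a methylene group.

What is different in the product `C[C:7]12OC(C[C:1]1=O)[C:2](C)=[CH:6]2`? In the product C1 is bonded to C7. C7-C1 forms and C1-C2 breaks. The double bond has changed its place as well: C2-C6 rises to a double bond, and C7-C6 drops to a single bond. The acyl carbon has exchanged one terminus of a three-carbon unit, C2, C6 and C7, for the other, and the reacting atoms C1, C2, C6 and C7 form a ring of four at the saddle point.

How distant is C1 from its two partners at the saddle point? The calculation finds that C1-C2 at the transition state, 2.09 Å, is shorter than C7-C1, 2.27 Å.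

How much bonding do these distances carry? A word on the measures is needed here: the charges are IAO charges and the bond orders are of Wiberg's kind, in the IAO basis, at B3LYP-D3(BJ)/def2-SVP on the data set's geometries. The calculation gives a C1-C2 bond order of 0.34 at the transition state and a C7-C1 bond order of 0.25.

What share of its own change has each bond made? By the calculation, C1-C2 stands at 64% of its change in bond order, and C7-C1 stands at 27% of its change in bond order. On the comparison of the two, at the transition state, C1-C2 is further along than C7-C1.

What has become of the three-carbon unit that C1 is held between? The calculation gives a C2-C6 bond order of 1.20 at the transition state and a C7-C6 bond order of 1.28.

Does the saddle point look like one side or the other? By the calculation, the two forming and breaking bonds have made 45% of their change in bond order on average, and this is a central transition state.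

What does it cost to hold C1 between two partial bonds? For what comes next, energies are given in electronic energy at B3LYP-D3/TZVP in the gas phase, unless something else is named, and a barrier is counted from the reactant as the data set optimised it on its own. The energies are the RGD1 data set's own, at B3LYP-D3/TZVP; the set assigned the saddle point to this reaction with a trained classifier and reports no path followed from it at a DFT level; bond orders and charges are ours, at B3LYP-D3(BJ)/def2-SVP on the data set's geometries. The calculation gives a 53.5 kcal/mol barrier in electronic energy at B3LYP-D3/TZVP in the gas phase (above the reactant as the data set optimised it on its own).

How do the two bicyclic ketones compare in energy? The calculation gives a reaction energy of -1.4 kcal/mol in electronic energy at B3LYP-D3/TZVP in the gas phase (between the molecules of the two sides, each as the data set optimised it on its own).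

And how high is the climb for the back reaction? The calculation gives a 54.9 kcal/mol reverse barrier in electronic energy at B3LYP-D3/TZVP in the gas phase (above the product as the data set optimised it on its own).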